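Start with the azide, `CS(=O)(=O)[N:1]=[N+:9]=[N-:6]`. Its chain of nitrogens runs N1, N9, N6. N1 is the end that carries the methanesulfonyl group, joined through sulfur, and that sulfur also holds two oxygens and a methyl group. N6 is the bare end, bonded only to N9. As drawn, N9 bears the plus charge and N6 the minus charge. The partner is `C[C:4]#[C:5]c1ccco1`. Its triple bond runs between C4 and C5. C4 carries a methyl group. C5 carries a furan ring, joined through the ring carbon next to the ring oxygen. Each reacting atom can now be read by its neighbour: N1 has the sulfur, N6 has only N9, C4 has the methyl carbon and C5 has the furan carbon.

The reaction as drawn is `CS(=O)(=O)[N:1]=[N+:9]=[N-:6].C[C:4]#[C:5]c1ccco1>>CS(=O)(=O)[n:1]1[n:9][n:6][c:4](C)[c:5]1-c1ccco1`. As drawn, from left to right, this step is a 1,3-dipolar cycloaddition of an azide to an alkyne. Reading the labels across the arrow, two bonds form, N1-C5 and N6-C4. The sulfonyl group stays on N1, the furan ring stays on C5 and the methyl group stays on C4. N1, N9, N6, C4 and C5 all stand in the new ring. Every atom of both partners is still there in the drawn product, and a chemist can tick them off one by one.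

Now for the calculation itself. For everything that comes now, the level is B3LYP-D3(BJ)/def2-SVP in the gas phase, the energies are given in electronic energy and a barrier is counted from the complex of the two partners, unless something else is named. By bond order is meant the Wiberg bond order in the IAO basis, by charge the IAO charge.

Take the two pairs of atoms that must join, N1 with C5 and N6 with C4. The point at 3% of the stretch of the path in which the bonds change has an electronic energy at B3LYP-D3(BJ)/def2-SVP in the gas phase of 16.8 kcal/mol above the complex of the two partners, with 2.51 Å for N1-C5 (bond order 0.06), 2.44 Å for N6-C4 (0.09).

Where on this stretch does the transition state lie? The transition state comes at 28% of the stretch of the path in which the bonds change. How far have the two forming bonds come there? The two forming bonds have made 22% of their change in bond order at the transition state, on average: by that measure (under 40% early, over 60% late) it is early; where it lies on the way, in per cent of the stretch, is another measure. And how high is it? The calculation finds a barrier of 22.3 kcal/mol at B3LYP-D3(BJ)/def2-SVP in the gas phase, in electronic energy, above the complex of the two partners. Right beside it stands a barrier of 26.5 kcal/mol at ωB97M-V/def2-TZVP//B3LYP-D3(BJ)/def2-SVP in the gas phase, in electronic energy, above the complex of the two partners.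

Do N6-C4 and N1-C5 change together or one after the other? Along the path N6-C4 changes before N1-C5. N6-C4 reaches half of its change at 46% of the stretch of the path in which the bonds change, and N1-C5 reaches half of its change at 66% of that stretch. The path has a single stage.

Look again at the same two pairs, N1 with C5 and N6 with C4. The point at 49% of the stretch of the path in which the bonds change has an electronic energy at B3LYP-D3(BJ)/def2-SVP in the gas phase of 15.9 kcal/mol above the complex of the two partners, with 2.16 Å for N1-C5 (bond order 0.38), 1.75 Å for N6-C4 (0.72). The point at 49% of that stretch is not the path's end: its energy stands 70.8 kcal/mol above the minimum at the product end of the path. The computed step has a reaction energy of -54.9 kcal/mol at B3LYP-D3(BJ)/def2-SVP in the gas phase, in electronic energy, between the minima at the two ends of the path.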